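The forecaster saw the structures, the bonds that change, the level, the medium and the question, and it saw no number of the calculation. I start from the same place. Here is the step as drawn: `CC[C:4](C)=[N+:2]=[N-:7].CCC[C:9]#[C:6]C>>CCC[C:9]1=[C:6](C)[C@@:4](C)(CC)[N:2]=[N:7]1`. The step drawn here, read from left to right, is a 1,3-dipolar cycloaddition of a diazo compound to an alkyne. Partner A is `CC[C:4](C)=[N+:2]=[N-:7]`, which bears N2, C4 and N7, and partner B is `C[C:6]#[C:9]CCC`, which bears C6 and C9.

I read the drawing. C4 carries a methyl group and an ethyl group and is joined to N2, and N7 is the end of the chain. C6 carries a methyl group and C9 a propyl group. Two bonds form: C4-C6 and N7-C9. They close a ring of five atoms: C4, C6, C9, N7 and N2. The product draws C6-C9 as a double bond, N2-N7 as a double bond and C4-N2 as a single bond.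

Now the forecast. The forecaster judged the electronics unfavourable. It thought that two alkyl groups would leave the alkyne with no low-lying orbital to accept from the diazo compound. It reasoned that bending the linear alkyne would be costly. It expected the two groups on C4 to hinder the approach to C6. It concluded that all of this would raise the barrier.

On the geometry, it reasoned that C4 would be the nucleophilic end and would interact more strongly. It expected C4-C6 to be the shorter forming bond at the transition state and N7-C9 the longer one. It reasoned that the alkyne would have to bend and that the forming bonds would still be long. The forecaster judged that neutral partners would give no strong driving force. It concluded that the transition state would be central.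

Now the calculation, and I start with the height. The level is ωB97M-V/def2-TZVP//B3LYP-D3(BJ)/def2-SVP in the gas phase, the energies are given in electronic energy and a barrier is counted from the separated molecules, unless something else is named. What does it cost to distort the two partners? The calculation finds an electronic distortion energy of partner A of 16.0 kcal/mol at B3LYP-D3(BJ)/def2-SVP in the gas phase. Partner B needs an electronic distortion energy of partner B of 11.3 kcal/mol at B3LYP-D3(BJ)/def2-SVP in the gas phase. Contact between them brings an electronic interaction energy of -14.8 kcal/mol between the two distorted partners at the transition state at B3LYP-D3(BJ)/def2-SVP in the gas phase. The 16.0 kcal/mol of electronic energy to distort partner A, the 11.3 kcal/mol of electronic energy to distort partner B and the electronic interaction energy of -14.8 kcal/mol between them add up to the barrier of 12.5 kcal/mol in electronic energy above the separated molecules at B3LYP-D3(BJ)/def2-SVP in the gas phase. The answer on the height is a 15.5 kcal/mol barrier above the separated molecules, in electronic energy at ωB97M-V/def2-TZVP//B3LYP-D3(BJ)/def2-SVP in the gas phase. The blind forecast of 24.0 kcal/mol for the barrier in electronic energy above the separated molecules at ωB97M-V/def2-TZVP//B3LYP-D3(BJ)/def2-SVP in the gas phase was 8.5 kcal/mol too high.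

Next, the two forming bonds. The finished ring has C4-C6 at 1.51 Å at the product end of the path and N7-C9 at 1.44 Å. The optimised structure of the saddle point has C4-C6 at 2.32 Å at the transition state. The forecast of 2.20 Å for C4-C6 was 0.12 Å too short, which counts as a hit. The partner bond stands with N7-C9 at 2.29 Å. The forecast of 2.50 Å for N7-C9 was 0.21 Å too long.

How far has everything come at that point? By bond order is meant the Wiberg bond order in the IAO basis, by charge the IAO charge, at B3LYP-D3(BJ)/def2-SVP. Along the path the bonds change in one stage. The forming bonds stand at a bond order of 0.27 for C4-C6 at the transition state and a bond order of 0.25 for N7-C9. The bonds of the old frame show a bond order of 1.28 for C4-N2, a bond order of 2.50 for C6-C9 and a bond order of 2.26 for N2-N7. C4-C6 has made 27% of its change in bond order, and N7-C9 has made 23% of its change in bond order. The two forming bonds have made 25% of their change in bond order on average. The pair has a synchronicity of 0.91 at the transition state. The blind forecast that the transition state would be central does not hold: the transition state is early.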